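On the left of `C[OH:1].[H]/N=[C:3](/C)[C@H:7](N)O>>N[CH2:7]O.[H]/N=[C:3](/C)[O:1]C`, C3 carries a methyl group and a double bond to a nitrogen that bears one hydrogen, and its neighbour C7 carries an amino group, a hydroxyl group and one hydrogen of its own.

A carbon-hydrogen bond forms, a carbon-oxygen bond forms, a carbon-carbon bond breaks and a hydrogen-oxygen bond breaks: this step and the other members of its class, steps that start from two molecules, taken from a public data set and computed anew, share this pattern of bonds. The class takes in which changing bonds share an atom and leaves out all else in a structure; in size the members go up to 10 non-hydrogen atoms.

Methanol, `C[OH:1]`, brings two of the reacting atoms: O1, which bears a methyl group, and H1, the hydrogen on that oxygen. The other molecule, `[H]/N=[C:3](/C)[C@H:7](N)O`, brings the two reacting carbons. C3 is its imine carbon. C7 is a stereocentre, and its amino and hydroxyl groups put a nitrogen and an oxygen on that one carbon. A single bond, C7-C3, joins the two carbons; it breaks, and the molecule falls into two fragments. O1-H1 breaks in methanol. C3-O1 forms between the two molecules, and C7-H1 forms as well. At the saddle point O1, H1, C7 and C3 make up a ring of four atoms. What is new in the products is this: C3 of `[H]/N=[C:3](/C)[O:1]C` bears a methoxy group where C7 stood, and C7 of `NCO` bears H1 where C3 stood, which makes it a carbon with two hydrogens and no stereocentre.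

Both barriers count from the separated molecules, at B3LYP-D3(BJ)/def2-SVP, with geometries and harmonic frequencies of that level, as ideal gases at 298.15 K and 1 atm each; in this class two molecules meet at the saddle point. The Gibbs free energy of activation is the electronic barrier plus the changes in zero-point energy and thermal enthalpy, plus the entropy term, which is minus the temperature times the change in entropy. In free energy the barrier of this step reads 76.2 kcal/mol, in electronic energy 69.6 kcal/mol: they differ by the correction, +6.6 kcal/mol. The entropy term alone comes to +10.3 kcal/mol: at the saddle point two molecules move as one unit, and free motion has turned into vibration. Among 66 steps of this class the correction runs from +6.5 kcal/mol to +9.8 kcal/mol in four cases of five, with +7.8 kcal/mol as its median; the step told here lies inside that range. On a further step of the class add 7.8 kcal/mol to the electronic barrier and keep a margin of 2.0 kcal/mol: that held in at least four of five counted steps. 69.6 kcal/mol plus 7.8 kcal/mol makes 77.4 kcal/mol; computed: 76.2 kcal/mol; the gap, 1.2 kcal/mol, lies inside the margin. On the same geometries the more reliable ωB97M-V/def2-TZVP gives this step an electronic barrier of 80.4 kcal/mol.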